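`c1cc[n:7]cc1.C[C@H:3](c1ccccc1)[Br:4]`

Look first at what sits on the reacting atoms. C3 carries a methyl group, a phenyl ring, a hydrogen and Br4. N7 is the ring nitrogen of pyridine, with a carbon on either side and no hydrogen of its own. Here is the step as drawn: `c1cc[n:7]cc1.C[C@H:3](c1ccccc1)[Br:4]>>C[C@@H:3](c1ccccc1)[n+:7]1ccccc1.[Br-:4]`. Which bonds change? The N7-C3 bond forms and the C3-Br4 bond breaks. C3 keeps its methyl group, phenyl ring and hydrogen throughout. Now count the charges: the left side is neutral, and the right side has a positive N7 and a bromide anion.

As drawn, from left to right, this step is a Menshutkin-type alkylation of an azine at nitrogen by an alkyl halide.

What would you expect from the structures alone? The forecaster reasoned that the phenyl ring on C3 would lower the transition state against a simple alkyl case. It reasoned that the methyl group on C3 would raise the barrier against a primary bromide. The forecaster thought that bromide would leave easily in a polar medium. The forecaster judged that these influences would partly offset each other. The forecaster reasoned that charge separation from neutral molecules would rarely run strongly downhill in electronic energy.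

How high is the climb, then? Settle the terms before any energy comes in: the level is ωB97M-V/def2-TZVP//B3LYP-D3(BJ)/ma-def2-SVP (with p functions on hydrogen) in a conductor-like polarizable continuum model of acetonitrile and the energies are given in electronic energy, unless something else is named; a barrier is counted from the separated molecules; the geometries were optimised in that medium too. On those terms the calculation gives a 12.7 kcal/mol barrier in electronic energy above the separated molecules at ωB97M-V/def2-TZVP//B3LYP-D3(BJ)/ma-def2-SVP (with p functions on hydrogen) in a conductor-like polarizable continuum model of acetonitrile. The blind forecast of 21.0 kcal/mol for the barrier in electronic energy above the separated molecules at ωB97M-V/def2-TZVP//B3LYP-D3(BJ)/ma-def2-SVP (with p functions on hydrogen) in a conductor-like polarizable continuum model of acetonitrile came out 8.3 kcal/mol too high.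

But where does the count start? Two molecules can also meet first and form a complex, and that minimum at the reactant end of the path is a second zero. Take that second zero and you find a 17.1 kcal/mol barrier in electronic energy above the complex of the two partners at ωB97M-V/def2-TZVP//B3LYP-D3(BJ)/ma-def2-SVP (with p functions on hydrogen) in a conductor-like polarizable continuum model of acetonitrile. Which of the two is the barrier? Each one is, for its own zero, so always say which zero you mean. The distance between the two zeros can also be read at the level of the geometries. Counted from the complex of the two partners the barrier in electronic energy at B3LYP-D3(BJ)/ma-def2-SVP (with p functions on hydrogen) in a conductor-like polarizable continuum model of acetonitrile is 5.3 kcal/mol higher than counted from the separated molecules. The depth of the complex is no sharp number here: in a double-zeta basis close partners borrow each other's basis functions, and that lowers both the complex and the transition state by a few kcal/mol against the separated molecules.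

Now keep the geometries as they are and ask about the level of theory. You are still looking at one saddle point, and you now quote it at five levels. What does each of them make of it? The barrier in electronic energy above the separated molecules in a conductor-like polarizable continuum model of acetonitrile, always with the saddle point and the minima on both sides as optimised at B3LYP-D3(BJ)/ma-def2-SVP (with p functions on hydrogen), comes to 5.0 kcal/mol at B3LYP-D3(BJ)/ma-def2-SVP (with p functions on hydrogen), 13.6 kcal/mol at M06-2X/def2-TZVP, 11.1 kcal/mol at PBE0-D3(BJ)/def2-TZVP, 12.3 kcal/mol at ωB97X-D/def2-TZVP and 12.7 kcal/mol at ωB97M-V/def2-TZVP.

Where does the step lead? The separate molecules give a -17.5 kcal/mol reaction energy in electronic energy between the separate, relaxed molecules of the two sides at ωB97M-V/def2-TZVP//B3LYP-D3(BJ)/ma-def2-SVP (with p functions on hydrogen) in a conductor-like polarizable continuum model of acetonitrile. The blind forecast of -4.0 kcal/mol for the reaction energy in electronic energy between the separate, relaxed molecules of the two sides at ωB97M-V/def2-TZVP//B3LYP-D3(BJ)/ma-def2-SVP (with p functions on hydrogen) in a conductor-like polarizable continuum model of acetonitrile came out 13.5 kcal/mol too high. The path closes with a -19.2 kcal/mol reaction energy in electronic energy between the minima at the two ends of the path at ωB97M-V/def2-TZVP//B3LYP-D3(BJ)/ma-def2-SVP (with p functions on hydrogen) in a conductor-like polarizable continuum model of acetonitrile. Beside it stands a -22.2 kcal/mol reaction energy in electronic energy between the minima at the two ends of the path at B3LYP-D3(BJ)/ma-def2-SVP (with p functions on hydrogen) in a conductor-like polarizable continuum model of acetonitrile.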